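The forecaster thought first of a thermal ene reaction on seeing the two structures. Let us put them on the board: partner A is `[CH3:3]/[CH:5]=[CH:2]\O`, which bears C2, C3, C5 and H3, and partner B is `[CH:7]#[C:4]C`, which bears C4 and C7. The labelled reaction is `O/[CH:2]=[CH:5]\[CH3:3].C[C:4]#[CH:7]>>C[C:4](=[CH2:7])[CH:2](O)[CH:5]=[CH2:3]`. What must happen can be read off the drawing. C2-C4 forms between the two molecules. C3-H3 breaks, and C7-H3 forms in the same step. The six reacting atoms, C2, C5, C3, H3, C7 and C4, can be traced round as one ring.

Now the reasoning toward the barrier. The forecaster reasoned that three bonds reorganising in one cyclic event should make the climb inherently costly. It reasoned that an alkyne carrying only a methyl group would have no electron-withdrawing help. The forecaster thought that the hydroxyl group on the ene carbon would raise the energy of the pi system of the enol, and that this should ease the climb somewhat. The barrier it guessed was a balance of these considerations.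

For the hydrogen in flight, the forecaster pictured H3 roughly midway but closer to its origin. It reasoned that the terminal alkyne carbon would be a reluctant acceptor, so the breaking bond should be stretched less than the forming one. On the look of the saddle point, the forecaster judged that the changes would be partly made on all sides, and that the transition state should be central.

We turn to what the calculation gives, geometry to begin with. The saddle point shows lengths of 1.42 Å for C7-H3 and 2.26 Å for C2-C4 and 1.35 Å for C3-H3 at the transition state. For scale, the path starts from a C3-H3 distance of 1.10 Å at the reactant end of the path and arrives at a C7-H3 distance of 1.09 Å at the product end of the path. To say how far the bonds have come we need a convention: the bond orders are of Wiberg's kind, in the IAO basis, at B3LYP-D3(BJ)/def2-SVP. On that measure, C3-H3 has made 48% of its change in bond order at the transition state, and C7-H3 has made 44% of its change in bond order. For the carbon-carbon contact, C2-C4 has made 33% of its change in bond order. Over the set, the three forming and breaking bonds have made 42% of their change in bond order on average. As for the course of the reaction, the path has a single stage.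

Now we need energies, and again a convention: the level is ωB97M-V/def2-TZVP//B3LYP-D3(BJ)/def2-SVP in the gas phase and the energies are given in electronic energy, unless something else is named; a barrier is counted from the complex of the two partners. The calculation gives a barrier of 43.6 kcal/mol in electronic energy above the complex of the two partners at ωB97M-V/def2-TZVP//B3LYP-D3(BJ)/def2-SVP in the gas phase. Across the step it gives a reaction energy of -27.8 kcal/mol in electronic energy between the minima at the two ends of the path at ωB97M-V/def2-TZVP//B3LYP-D3(BJ)/def2-SVP in the gas phase.

We go through the items one by one. On the barrier: the blind forecast of 31.0 kcal/mol for the barrier in electronic energy above the complex of the two partners at ωB97M-V/def2-TZVP//B3LYP-D3(BJ)/def2-SVP in the gas phase came out 12.6 kcal/mol too low. On the forming bond to hydrogen: the blind forecast of 1.48 Å for C7-H3 at the transition state came out 0.06 Å too long, which counts as a hit. On the breaking bond to hydrogen: the forecast of 1.32 Å for C3-H3 came out 0.03 Å too short, which counts as a hit. On the position of the saddle point: the blind forecast that the transition state would be central holds: the saddle point is central.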